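`Fc1cc(F)cc(-c2ccc3[c:3]([C:1](=[O:2])[O-:7])[n:10][o:8][c:5]3c2)c1`

A: Two bonds have to break, C1-C3 and N10-O8, in this step: `Fc1cc(F)cc(-c2ccc3[c:3]([C:1](=[O:2])[O-:7])[n:10][o:8][c:5]3c2)c1>>[O:2]=[C:1]=[O:7].Fc1cc(F)cc(-c2ccc([C:3]#[N:10])[c:5]([O-:8])c2)c1`. The step drawn here, read from left to right, is a Kemp decarboxylation, in which a 1,2-benzisoxazole-3-carboxylate loses carbon dioxide as the N-O bond breaks, drawn as one step.

B: Read the left side for me. What is bonded to what?

A: C1 is the carboxylate carbon: it carries O2 and O7 and is joined to C3. C3 stands in a five-membered ring with N10, O8, C5 and one further carbon, and that ring is fused to a six-membered ring. The formal negative charge stands on O7, and a difluorophenyl group is bonded to the six-membered ring.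

B: And the right side?

A: Two species. C1, O2 and O7 leave as carbon dioxide, where O7-C1 rises to a double bond. C3 and N10 make up the cyano group. O8 stays on C5 and carries the formal negative charge.

B: What stays open?

A: Three things: the order in which C1-C3 and N10-O8 change, the place of the transition state on the path, and how high it stands. I propose we walk the path from the reactant end.

B: On what footing?

A: What follows is electronic energy at B3LYP-D3(BJ)/ma-def2-SVP (with p functions on hydrogen) in a conductor-like polarizable continuum model of acetonitrile, with each barrier counted from the minimum at the reactant end of the path, wherever nothing else is named; the geometries were optimised in that medium too. By bond order is meant the Wiberg bond order in the IAO basis.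

B: Then take a point on the way, and look at C1-C3 and N10-O8. Where do they stand?

A: Once 27% of the stretch of the path in which the bonds change lies behind, the electronic energy at B3LYP-D3(BJ)/ma-def2-SVP (with p functions on hydrogen) in a conductor-like polarizable continuum model of acetonitrile has come to 13.6 kcal/mol above the minimum at the reactant end of the path; C1-C3 measures 1.62 Å (bond order 0.78), N10-O8 measures 1.78 Å (0.74).

B: Do those two bonds change together or one after the other?

A: Along the path N10-O8 changes before C1-C3.

B: Where does each reach the middle of its change?

A: N10-O8 reaches half of its change at 43% of the stretch of the path in which the bonds change, and C1-C3 reaches half of its change at 59% of that stretch.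

B: Where does the transition state lie?

A: 56% of that stretch lies before the transition state.

B: How far have the two breaking bonds come at that transition state?

A: At the transition state the two breaking bonds stand, on average, at 56% of their change in bond order; under 40% counts as early and over 60% as late, so it is central; the per cent of the stretch measures something else, the place on the way.

B: Which of them stands further along?

A: At the transition state, N10-O8 is further along than C1-C3.

B: How high is it?

A: The calculation finds a barrier of 20.4 kcal/mol above the minimum at the reactant end of the path, in electronic energy at B3LYP-D3(BJ)/ma-def2-SVP (with p functions on hydrogen) in a conductor-like polarizable continuum model of acetonitrile. Beside it stands a barrier of 28.0 kcal/mol above the minimum at the reactant end of the path, in electronic energy at ωB97M-V/def2-TZVP//B3LYP-D3(BJ)/ma-def2-SVP (with p functions on hydrogen) in a conductor-like polarizable continuum model of acetonitrile.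

B: And C1-C3 and N10-O8 at that point?

A: Once 56% of the stretch of the path in which the bonds change lies behind, the electronic energy at B3LYP-D3(BJ)/ma-def2-SVP (with p functions on hydrogen) in a conductor-like polarizable continuum model of acetonitrile has come to 20.4 kcal/mol above the minimum at the reactant end of the path; C1-C3 measures 1.80 Å (bond order 0.50), N10-O8 measures 2.12 Å (0.36).

B: Beyond?

A: The path goes on beyond the point at 56% of that stretch: the energy there is still 43.8 kcal/mol above the minimum at the product end of the path. The step comes with a reaction energy of -23.4 kcal/mol between the minima at the two ends of the path, in electronic energy at B3LYP-D3(BJ)/ma-def2-SVP (with p functions on hydrogen) in a conductor-like polarizable continuum model of acetonitrile.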